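`C/[CH:1]=[CH:3]\[CH:2]=[CH2:6].C/[N:5]=[CH:9]/c1ccoc1`

How high is the barrier of this step, and from where do we count it?

Start with what sits on the reacting atoms. C1 carries a methyl group and is double-bonded to C3, while C2 is double-bonded to C6, a methylene end. On the other partner, N5 carries a methyl group, C9 carries a furan ring, and C9 and N5 share a double bond. The reaction as drawn is `C/[CH:1]=[CH:3]\[CH:2]=[CH2:6].C/[N:5]=[CH:9]/c1ccoc1>>C[C@@H:1]1[CH:3]=[CH:2][CH2:6][N:5](C)[C@@H:9]1c1ccoc1`. The step drawn here, read from left to right, is a hetero-Diels-Alder reaction of a diene with a heterodienophile. C1-C9 forms and C6-N5 forms, closing a six-membered ring. C3-C2 rises to a double bond. C1-C3 drops to a single bond, C2-C6 drops to a single bond, and C9-N5 drops to a single bond.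

What should one expect from these structures? The forecaster reasoned that the imine was neutral and carried no activating group. It thought that the furan ring would be a mild donor. It reasoned that the electronic match with the diene would be poor. The forecaster thought that reaching the reactive shape of the diene would push the methyl group on C1 toward the inner hydrogen on C6. It expected that cost to carry into the transition state, and it expected a sluggish step. The forecaster reasoned that two sigma bonds would replace two pi bonds and that energy would be released. It thought that the strong carbon-nitrogen double bond and the substituents on neighbouring saturated carbons would keep that release from being large.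

Now for the height, where we must fix a convention: unless something else is named, barriers are counted from the separated molecules and given in electronic energy, in the gas phase, at ωB97M-V/def2-TZVP//B3LYP-D3(BJ)/def2-SVP. On that count the calculation finds a 29.8 kcal/mol barrier at ωB97M-V/def2-TZVP//B3LYP-D3(BJ)/def2-SVP in the gas phase, in electronic energy, above the separated molecules. The blind forecast of 33.0 kcal/mol for the barrier in electronic energy above the separated molecules at ωB97M-V/def2-TZVP//B3LYP-D3(BJ)/def2-SVP in the gas phase came out 3.2 kcal/mol too high.

The two partners can also sit together in a complex, a minimum of its own. Starting there, the climb comes out as a 31.4 kcal/mol barrier at ωB97M-V/def2-TZVP//B3LYP-D3(BJ)/def2-SVP in the gas phase, in electronic energy, above the complex of the two partners. The gap between the two zeros can be read at the geometry's own level as well. Counted from the complex of the two partners the barrier in electronic energy at B3LYP-D3(BJ)/def2-SVP in the gas phase is 2.4 kcal/mol higher than counted from the separated molecules. One caution: in a basis of this size each partner borrows the other's basis functions once the two are close, which lowers the complex and the transition state by a few kcal/mol against the separated molecules (basis-set superposition).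

Now keep the structures and change the method. Keeping the structures of the saddle point and of the minima on both sides as B3LYP-D3(BJ)/def2-SVP gave them, the barrier in electronic energy above the separated molecules in the gas phase is 21.4 kcal/mol at B3LYP-D3(BJ)/def2-SVP, 26.0 kcal/mol at B3LYP-D3(BJ)/def2-TZVP, 27.8 kcal/mol at M06-2X/def2-TZVP, 24.9 kcal/mol at ωB97X-D/def2-SVP and 29.8 kcal/mol at ωB97M-V/def2-TZVP. Taken one at a time, going from B3LYP-D3(BJ)/def2-SVP to B3LYP-D3(BJ)/def2-TZVP//B3LYP-D3(BJ)/def2-SVP, in electronic energy in the gas phase, raises the barrier, counted from the separated molecules, by 4.6 kcal/mol. Likewise, going from B3LYP-D3(BJ)/def2-SVP to ωB97X-D/def2-SVP//B3LYP-D3(BJ)/def2-SVP, in electronic energy in the gas phase, raises the barrier, counted from the separated molecules, by 3.5 kcal/mol. And going from B3LYP-D3(BJ)/def2-SVP to M06-2X/def2-TZVP//B3LYP-D3(BJ)/def2-SVP, in electronic energy in the gas phase, raises the barrier, counted from the separated molecules, by 6.4 kcal/mol.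

Last comes the medium, with two continuum models for each of two solvents. At B3LYP-D3(BJ)/def2-SVP, in electronic energy, a conductor-like polarizable continuum model of acetonitrile in place of the gas phase raises the barrier, counted from the separated molecules, by 2.0 kcal/mol. Alongside it, at B3LYP-D3(BJ)/def2-SVP, in electronic energy, the SMD (solvation model based on density) continuum model of acetonitrile in place of the gas phase raises the barrier, counted from the separated molecules, by 1.3 kcal/mol. In the second solvent, at B3LYP-D3(BJ)/def2-SVP, in electronic energy, a conductor-like polarizable continuum model of toluene in place of the gas phase raises the barrier, counted from the separated molecules, by 1.1 kcal/mol. Alongside that, at B3LYP-D3(BJ)/def2-SVP, in electronic energy, the SMD (solvation model based on density) continuum model of toluene in place of the gas phase moves the barrier, counted from the separated molecules, by 0.8 kcal/mol: the two values count as about the same.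

Where does the step lead? The step has a -30.3 kcal/mol reaction energy at ωB97M-V/def2-TZVP//B3LYP-D3(BJ)/def2-SVP in the gas phase, in electronic energy, between the separate, relaxed molecules of the two sides. The blind forecast of -23.0 kcal/mol for the reaction energy in electronic energy between the separate, relaxed molecules of the two sides at ωB97M-V/def2-TZVP//B3LYP-D3(BJ)/def2-SVP in the gas phase came out 7.3 kcal/mol too high. The path has a -27.3 kcal/mol reaction energy at ωB97M-V/def2-TZVP//B3LYP-D3(BJ)/def2-SVP in the gas phase, in electronic energy, between the minima at the two ends of the path. The same path has a -24.4 kcal/mol reaction energy at B3LYP-D3(BJ)/def2-SVP in the gas phase, in electronic energy, between the minima at the two ends of the path.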